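`C/[N:6]=[CH:7]/[C:8](C1CCC1)=[C:4](/C)[CH3:9]>>C[NH:6]/[CH:7]=[C:8](/C1CCC1)[C:4](C)=[CH2:9]`

`C/[N:6]=[CH:7]/[C:8](C(F)(F)F)=[C:4](/C)[CH3:9]>>C[NH:6]/[CH:7]=[C:8](/C(F)(F)F)[C:4](C)=[CH2:9]`

As drawn, from left to right, either reaction is a [1,5] sigmatropic shift of hydrogen from a methyl group, cis to the imine carbon and facing the lone pair of nitrogen, to the nitrogen of a 1-azadiene, giving a dienamine.

The cyclobutyl member and the trifluoromethyl member share one skeleton and one set of bond changes. Each reactant is an imine: N6 bears a methyl group and is doubly bonded to C7, and C7 is joined to C8, which is doubly bonded to C4. C4 carries two methyl groups; C9, which holds H9, is the carbon of one of them. In both reactions the H9-C9 bond breaks and the H9-N6 bond forms. C7-N6 drops to a single bond, and so does C4-C8. C8-C7 rises to a double bond, and so does C9-C4. The one group that is changed stands on C8: a ring of four carbon atoms, joined through one of them, in the cyclobutyl member, and three fluorine atoms on a single carbon in the trifluoromethyl member. C8 is the middle atom of the chain N6, C7, C8, C4, C9, two bonds from each end, and the group is therefore attached directly to an atom of the reacting chain, one that never bonds to H9. Each product is a dienamine: N6 bears the former H9 and its methyl group, C7 and C8 are doubly bonded, and C4 keeps its other methyl group and ends in the methylene carbon C9.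

Both levels use one set of geometries, optimised at B3LYP-D3(BJ)/def2-SVP; the barriers are given in electronic energy, in the gas phase; which barrier is the lower is said only for gaps over 1.0 kcal/mol; the zero of both barriers is the reactant at its lowest located minimum.

At B3LYP-D3(BJ)/def2-SVP, the cyclobutyl member has a barrier of 23.8 kcal/mol and the trifluoromethyl member one of 21.6 kcal/mol: the trifluoromethyl member has the lower barrier, by 2.2 kcal/mol.

At ωB97M-V/def2-TZVP one finds a barrier of 27.7 kcal/mol for the cyclobutyl member and of 25.5 kcal/mol for the trifluoromethyl member; the gap is 2.2 kcal/mol, and the lower barrier is the trifluoromethyl member's.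

The cyclobutyl member's barrier moves by +3.9 kcal/mol from B3LYP-D3(BJ)/def2-SVP to ωB97M-V/def2-TZVP, the trifluoromethyl member's by +3.9 kcal/mol; the gap, the trifluoromethyl member's barrier less the cyclobutyl member's, stays at -2.2 kcal/mol: unchanged to the tenth.

With 59 pairs of 47 reactions of this class counted, a barrier's move has a median size of 3.9 kcal/mol, a gap's move one of 0.3 kcal/mol, and eight of ten gaps move by no more than 0.8 kcal/mol; 44 of the pairs have a gap that is called at B3LYP-D3(BJ)/def2-SVP: at ωB97M-V/def2-TZVP the order is kept in 39 of these, turned round in none and too close to call in 5; this pair is one of those counted.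

Should a further pair of this class come up, carry the gap over from B3LYP-D3(BJ)/def2-SVP to ωB97M-V/def2-TZVP unchanged and allow 0.8 kcal/mol, which covers eight cases of ten; a single barrier is another matter: its median move, 3.9 kcal/mol, is at least twice the gap's, 0.3 kcal/mol; the 0.8 kcal/mol comes from the spread of the gaps' moves and says nothing of the error of either level.

This pair's own move of the gap, 0.0 kcal/mol, lies within the 0.8 kcal/mol that covers eight cases of ten; the pair's order holds: the trifluoromethyl member has the lower barrier at B3LYP-D3(BJ)/def2-SVP and at ωB97M-V/def2-TZVP.

How often such an estimate holds was counted on some computed cases of the class; for further cases it may hold less often.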